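A forecaster given only the drawn structures of this step could see which atoms are joined and which bonds must change; it could see no energy, no length and no bond order from the calculation. The step as drawn is `N=[C:1]=[CH2:8].N#C[C:4](=O)[NH2:2]>>[H]/N=[C:1](/[CH2:8][C:4](=O)C#N)[NH2:2]`. Here partner A is `N#C[C:4]([NH2:2])=O`, which bears N2 and C4, and partner B is `[CH2:8]=[C:1]=N`, which bears C1 and C8. Two bonds form, C8-C4 and C1-N2. C4-N2 breaks, and the double bond C8-C1 drops to a single bond. The reacting atoms C1, N2, C4 and C8 make a ring of four atoms at the transition state, and the cyano group stays on C4 throughout.

The forecaster reasoned that this four-membered ring would bring poor orbital overlap as the main cost. It expected the electronic demands to cooperate. C1 should be strongly electrophilic, and C8 should be the nucleophilic end of the cumulene. The forecaster argued that attack of N2 on C1 would build negative character at C8 just where C8 must attack C4. The cyano group should make C4 far more electrophilic than an ordinary amide carbon, and it should also weaken C4-N2. The forecaster expected C1-N2 to be well advanced at the transition state and C8-C4 to be still long. The transition state should lie central on the path. The forecaster judged the barrier from the cost of the ring and the help of the cyano group.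

The calculation takes these questions one at a time, beginning with the geometry. The new carbon-carbon bond finishes the path with C8-C4 at 1.51 Å at the product end of the path. The transition state has C8-C4 at 1.75 Å at the transition state, and the forecast of 2.05 Å for C8-C4 was 0.30 Å too long. The new carbon-nitrogen bond finishes with C1-N2 at 1.38 Å at the product end of the path. In the optimised transition state there stands C1-N2 at 2.13 Å at the transition state. The forecast of 1.65 Å for C1-N2 was 0.48 Å too short. The carbon-nitrogen bond that breaks opens the path with C4-N2 at 1.35 Å at the reactant end of the path, and the transition state has C4-N2 at 1.54 Å at the transition state.

Lengths alone leave open how far each bond has come, and for that question the bond orders are of Wiberg's kind, in the IAO basis and the charges are IAO charges, at B3LYP-D3(BJ)/def2-SVP. The two new bonds show a bond order of 0.65 for C8-C4 at the transition state and a bond order of 0.30 for C1-N2. In terms of progress, C8-C4 has made 66% of its change in bond order, C1-N2 has made 25% of its change in bond order and C4-N2 has made 35% of its change in bond order. On average the three forming and breaking bonds stand at 42% of their change in bond order. The blind forecast that the transition state would be central holds: the transition state is central. Along the path the bonds change in one stage, and along the path C8-C4 changes before C1-N2.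

The frontier orbitals of the two partners come next, and the gap from the HOMO of partner A to the LUMO of partner B at B3LYP-D3(BJ)/def2-SVP, 8.1 eV, is larger than the gap from the HOMO of partner B to the LUMO of partner A at B3LYP-D3(BJ)/def2-SVP, 4.9 eV. The charge at the transition state runs along this line: partner B has given up 0.37 e of charge at the transition state, and partner A has taken up 0.37 e of charge at the transition state.

That leaves the energy, and the level is ωB97M-V/def2-TZVP//B3LYP-D3(BJ)/def2-SVP in the gas phase and the energies are given in electronic energy, unless something else is named; a barrier is counted from the separated molecules. Pulling the transition state apart into its two partners separates the price of their deformation from what they gain in contact. The electronic distortion energy of partner B at B3LYP-D3(BJ)/def2-SVP in the gas phase, 18.4 kcal/mol, is smaller than that of partner A, 43.3 kcal/mol. The 43.3 kcal/mol of electronic energy to distort partner A, the 18.4 kcal/mol of electronic energy to distort partner B and the electronic interaction energy of -21.3 kcal/mol between them add up to the barrier of 40.4 kcal/mol in electronic energy above the separated molecules at B3LYP-D3(BJ)/def2-SVP in the gas phase. For the step as a whole, the calculation arrives at a 42.5 kcal/mol barrier in electronic energy above the separated molecules at ωB97M-V/def2-TZVP//B3LYP-D3(BJ)/def2-SVP in the gas phase. The blind forecast of 36.0 kcal/mol for the barrier in electronic energy above the separated molecules at ωB97M-V/def2-TZVP//B3LYP-D3(BJ)/def2-SVP in the gas phase was 6.5 kcal/mol too low.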